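Which bonds have to be made and broken in `O=[C:8]1[CH2:2]/[C:5](=C\c2ccncc2)[O:9]1>>O=[C:8]=[CH2:2].C(c1ccncc1)=[C:5]=[O:9]`? You need two breaks, C2-C5 and C8-O9. As drawn, from left to right, this step is a [2+2] cycloreversion of a 4-alkylidene beta-lactone to two ketenes.

Now read the reactant, `O=[C:8]1[CH2:2]/[C:5](=C\c2ccncc2)[O:9]1`, with me. What is the ring? It has four members: C8, C2, C5 and O9, in that sequence round the ring. C8 is the carbonyl carbon: it carries an oxygen outside the ring by a double bond, and it is joined to the ring oxygen O9 and to C2. C2 is a methylene carbon with two hydrogens, and it stands between C8 and C5. C5 is joined to O9 and C2 inside the ring, and outside the ring it bears a double bond to a carbon with one hydrogen. That carbon holds the pyridine ring, joined through the ring carbon opposite the pyridine nitrogen.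

Which ring bonds stay? C2-C8 and O9-C5, and these are the two that change in order. Cutting C2-C5 and C8-O9 takes the four-membered ring apart along two opposite edges, so each fragment carries one pair of ring atoms. What comes out? Two separate molecules. In `O=[C:8]=[CH2:2]`, C2-C8 rises to a double bond, so C8 now bears two double bonds, one to its oxygen and one to C2. In `C(c1ccncc1)=[C:5]=[O:9]`, O9-C5 rises to a double bond, so C5 now bears two double bonds, one to O9 and one to the carbon that holds the pyridine ring.

Counted from the reactant at its lowest located minimum: electronic energies, gas phase, geometries from B3LYP-D3(BJ)/def2-SVP throughout. From B3LYP-D3(BJ)/def2-SVP to ωB97M-V/def2-TZVP this step's barrier goes from 47.5 kcal/mol to 48.3 kcal/mol: by +0.8 kcal/mol. The class's own record, 55 steps computed alike: a median move of +2.0 kcal/mol, eight of ten from +0.8 kcal/mol to +3.6 kcal/mol: this step lies at the lower edge of that span. For a next step of this class computed alike: add the class's median to the barrier at B3LYP-D3(BJ)/def2-SVP and allow for 1.6 kcal/mol: in eight of ten or more of these steps the sum lay that near the barrier at ωB97M-V/def2-TZVP. On this step itself 47.5 kcal/mol with the median added gives 49.5 kcal/mol, 1.2 kcal/mol from the 48.3 kcal/mol at ωB97M-V/def2-TZVP: within that allowance; taken as it is, the barrier at B3LYP-D3(BJ)/def2-SVP misses that at ωB97M-V/def2-TZVP by 0.8 kcal/mol; this step is one of the 55 steps counted.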